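As drawn in `CC(=O)[N-:8][N+:4](C)=[CH2:1].CC(=O)O[CH:9]=[CH2:7]>>CC(=O)O[C@@H:9]1[CH2:1][N:4](C)[N:8](C(C)=O)[CH2:7]1`, an acetyl group sits on N8, a methyl group on N4 and an acetoxy group on C9, while C1 and C7 are plain methylene ends. As drawn, from left to right, this step is a 1,3-dipolar cycloaddition of an azomethine imine to an alkene. The azomethine imine `[CH2:1]=[N+:4](C)[N-:8]C(C)=O` is a three-atom chain: C1 is double-bonded to N4, N4 carries the formal plus charge, and N8 carries the formal minus charge. The alkene `[CH2:7]=[CH:9]OC(C)=O` is vinyl acetate: C9 is its carbon with the ester oxygen and one hydrogen, double-bonded to C7. C1-C9 forms between the methylene end of the azomethine imine and the carbon with the acetoxy group. N8-C7 forms between the acetylated nitrogen and the methylene end of the alkene. C1-N4 drops to a single bond, and C9-C7 drops to a single bond. The transition state has the exo shape, with acetoxy as the reference group. The product `CC(=O)O[C@@H:9]1[CH2:1][N:4](C)[N:8](C(C)=O)[CH2:7]1` holds a new five-membered ring of C9, C1, N4, N8 and C7 and has no formal charges; C9 is now a stereocentre bearing the acetoxy group. Measured from the separated molecules, the two barriers share one level, B3LYP-D3(BJ)/def2-SVP in the gas phase, which also gave geometries and harmonic frequencies; in this class two molecules meet at the saddle point. Zero-point energy is what a molecule's vibrations keep at absolute zero; a barrier takes in its change from starting point to saddle point. The electronic barrier of this step, 7.1 kcal/mol, becomes 8.4 kcal/mol with zero-point energy: the correction amounts to +1.3 kcal/mol. 101 steps counted for the class: a median correction of +1.5 kcal/mol, four in five between +1.2 kcal/mol and +1.7 kcal/mol; this step's correction lies inside that range. With only the electronic barrier of a further step in hand: add 1.5 kcal/mol, keep 0.3 kcal/mol as margin; at least four of five counted steps lay inside. Tried on this step: 7.1 kcal/mol and 1.5 kcal/mol add up to 8.6 kcal/mol; the calculation gives 8.4 kcal/mol: 0.2 kcal/mol off, inside the margin.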